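`CO[C:6](=[CH2:7])[O:5][CH2:3][C:1](c1ccncc1)=[CH2:9]`

I start with the drawing. C6 carries a methoxy group and O5, and it is double-bonded to the methylene end C7. O5 links on to the methylene C3. C3 sits on C1. C1 carries a pyridine ring and is double-bonded to the methylene end C9.

As drawn, the reaction is `CO[C:6](=[CH2:7])[O:5][CH2:3][C:1](c1ccncc1)=[CH2:9]>>CO[C:6]([CH2:7][CH2:9][C:1](c1ccncc1)=[CH2:3])=[O:5]`.

As drawn, from left to right, this step is a Claisen-type [3,3]-sigmatropic rearrangement of an allyl vinyl or allyl aryl ether, sulfide or amine.

I read off the changes one at a time. C7-C9 forms. O5-C3 breaks. C6-O5 rises to a double bond. C3-C1 rises to a double bond. C7-C6 drops to a single bond. C1-C9 drops to a single bond. C1 keeps its pyridine ring, and C6 keeps its methoxy group. The reacting atoms form a ring of six at the transition state. They lie roughly as in the boat form of cyclohexane. I commit to that picture and move on.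

Now for what one would expect from the structures alone. The forecaster reasoned that the methoxy group on C6 would stabilise positive character on the oxygen-bearing fragment as O5-C3 stretched. O5-C3 should therefore change before C7-C9. The forecaster judged that the strongly exothermic formation of the carbonyl would keep the transition state central. The forecaster argued that the methoxy group should lower the barrier. It reasoned that the boat should pay an eclipsing penalty. It thought that the path would run in one stage, with no intermediate.

Now I need numbers. Energies are given in electronic energy at B3LYP-D3(BJ)/def2-SVP in the gas phase and a barrier is counted from the minimum at the reactant end of the path, unless something else is named. Bond orders are Wiberg bond orders in the IAO basis and charges are IAO charges.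

I watch C7-C9 and O5-C3. 4% of the way along the stretch of the path in which the bonds change, the electronic energy at B3LYP-D3(BJ)/def2-SVP in the gas phase lies 10.7 kcal/mol above the minimum at the reactant end of the path; C7-C9 measures 2.82 Å (bond order 0.04), O5-C3 measures 1.48 Å (0.87).

Where does the transition state lie? The transition state is reached at 40% of the stretch of the path in which the bonds change. The blind forecast that the transition state would be central does not hold: the two forming and breaking bonds have made 37% of their change in bond order at the transition state, on average: by that measure (under 40% early, over 60% late) it is early; where it lies on the way, in per cent of the stretch, is another measure.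

How high is the climb? The calculation gives a 25.0 kcal/mol barrier at ωB97M-V/def2-TZVP//B3LYP-D3(BJ)/def2-SVP in the gas phase, in electronic energy, above the minimum at the reactant end of the path. Next to it stands a 20.0 kcal/mol barrier at B3LYP-D3(BJ)/def2-SVP in the gas phase, in electronic energy, above the minimum at the reactant end of the path. The blind forecast of 30.0 kcal/mol for the barrier in electronic energy above the minimum at the reactant end of the path at B3LYP-D3(BJ)/def2-SVP in the gas phase was 10.0 kcal/mol too high.

Do the two bonds change together or one after the other? C7-C9 is half changed at 54% of the stretch of the path in which the bonds change, and O5-C3 is half changed at 43% of that stretch. The blind forecast that O5-C3 would change before C7-C9 along the path has the numbers leaning in its favour: they put O5-C3 ahead, though not by enough on every measure for a firm call.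

I turn to the number of stages. The forecast that the path would run in one stage holds: the path has a single stage.

I go back to C7-C9 and O5-C3 once more. 97% of the way along the stretch of the path in which the bonds change, the electronic energy at B3LYP-D3(BJ)/def2-SVP in the gas phase lies 17.7 kcal/mol below the minimum at the reactant end of the path; C7-C9 measures 1.69 Å (bond order 0.92), O5-C3 measures 2.35 Å (0.04).

At 97% of that stretch the path is not yet at its end: the energy there lies 18.8 kcal/mol above the minimum at the product end of the path. The step has a -36.5 kcal/mol reaction energy at B3LYP-D3(BJ)/def2-SVP in the gas phase, in electronic energy, between the minima at the two ends of the path.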